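Read as drawn, the reaction `C[C:6](=O)[C@:7]1(C2CC2)[CH:4]=[CH:3][CH:5]=[CH:2]1>>C[C:6](=O)[C@H:4]1[C:7](C2CC2)=[CH:2][CH:5]=[CH:3]1` begins at a ring carbon that carries two substituents. In the reactant `C[C:6](=O)[C:7]1(C2CC2)[CH:4]=[CH:3][CH:5]=[CH:2]1`, C7 bears an acetyl group, attached through its carbonyl carbon C6, and a cyclopropyl group. C7 is the one ring atom of the reactant that has no double bond. The ring has five members in both molecules, all of them carbon. The ring neighbours of C7 are C4 and C2, and each of these two atoms bears a hydrogen. C4 is doubly bonded to C3, and C2 is doubly bonded to C5. C3 and C5 each bear a hydrogen as well, and a single bond joins them. The atom that receives the acetyl group, C4, therefore carries only a hydrogen as its substituent, and the atom that gives it up, C7, also carries the cyclopropyl group.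

As drawn, from left to right, this step is a [1,5]-sigmatropic shift of an acyl group around a cyclopentadiene ring.

The acetyl group is the part that moves, and C6 is its reacting atom. The bond C6-C7 breaks. The new bond C6-C4 forms. One bond thus forms and one bond breaks, and C6 passes between two adjacent ring atoms. Around the ring, C4-C3 drops to a single bond and C3-C5 rises to a double bond. Likewise, C5-C2 drops to a single bond and C7-C2 rises to a double bond. Four ring bonds therefore change their order as drawn. The fifth ring bond, which joins the old and the new ring carbon of the acetyl group, is single on both sides of the reaction.

The product is `C[C:6](=O)[C@@H:4]1[CH:3]=[CH:5][CH:2]=[C:7]1C1CC1`. Its C4 is now the ring atom with no double bond, and it holds the acetyl group, a hydrogen and the ring neighbours C7 and C3. These four neighbours all differ from one another. C7 still bears the cyclopropyl group and is now doubly bonded to C2, and another double bond joins C5 and C3. The cyclopropyl group is drawn the same on both sides, and the acetyl group keeps its methyl group and its oxygen.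

A bond's progress is the share made of its change in Wiberg bond order from end to end of the path; the energies, electronic, in the gas phase, at B3LYP-D3(BJ)/def2-SVP, count from the minimum at the reactant end of the path. 18.4 kcal/mol up to the saddle point, -4.4 kcal/mol from end to end of the path. The saddle point has C6-C4 at 1.93 Å (bond order 0.41) and C6-C7 at 1.93 Å (bond order 0.42). There the two forming and breaking bonds have come 49% of their way on the mean; in its class, 97 steps computed alike, the median is 50% and eight of ten lie between 48% and 52%: this step lies at the lower edge of that span, within a point of its end. These steps split at their median reaction energy, -1.7 kcal/mol: the half with the lower reaction energies has its saddle points at a median of 49%, the other half at 50%: within a point of each other: in this class the two halves do not part; this step is of the half with the lower reaction energies. Taken class by class, 116 classes computed alike: the classes' saddle points lie at a median of 27% in the third with the most downhill median reaction energies (-107.7 kcal/mol to -31.9 kcal/mol), 40% in the middle third, 51% in the third at the uphill end (-6.0 kcal/mol to +37.8 kcal/mol); this step's class, at -1.7 kcal/mol, belongs to the last third; for related steps textbooks know this direction, the more downhill the earlier the saddle point, as the Hammond postulate. On a next step of this step's class allow for 2 points to either side of the class's median: eight of ten or more of its steps lie within that.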